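Look at what sits around the reacting atoms in `CC(=O)O/[C:6](=[CH:9]\CCC[CH:1]=[CH2:3])[CH:7]=[CH2:5]>>CC(=O)O[C:6]1=[CH:7][CH2:5][CH2:3][C@H:1]2CCC[C@H:9]21`. C6 carries the ester group through its oxygen. It is double-bonded to C9 and single-bonded to C7, and C7 is double-bonded to the methylene end C5. C9 carries a chain of three methylene groups, which runs to C1, and C1 is double-bonded to the methylene end C3.

What must change? Two bonds form, C9-C1 and C5-C3. C6-C7 rises to a double bond, while C9-C6, C7-C5 and C1-C3 each drop to a single bond. The product holds a six-membered ring fused to a five-membered ring.

As drawn, from left to right, this step is an intramolecular Diels-Alder reaction.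

What would you guess from the structures alone? The forecaster reasoned that the ester group would act as a weak donor. It thought that the unactivated alkene would offer no strong pairing to lower the barrier. The forecaster expected the tether to do the main work by holding the two ends close. It judged that the barrier should lie below that of an unactivated intermolecular case and above that of a strongly activated one. The forecaster reasoned that turning two pi bonds into two sigma bonds should run strongly downhill. It expected lost diene conjugation and the new five-membered ring to pay back part of that.

So how high is the barrier? Start with the convention: barriers are counted from the reactant at its lowest located minimum; unless something else is named they are given in electronic energy, in the gas phase, at ωB97M-V/def2-TZVP//B3LYP-D3(BJ)/def2-SVP. The calculation gives a 28.1 kcal/mol barrier in electronic energy above the reactant at its lowest located minimum at ωB97M-V/def2-TZVP//B3LYP-D3(BJ)/def2-SVP in the gas phase.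

The blind forecast of 24.5 kcal/mol for the barrier in electronic energy above the reactant at its lowest located minimum at ωB97M-V/def2-TZVP//B3LYP-D3(BJ)/def2-SVP in the gas phase was 3.6 kcal/mol too low.

Now climb the ladder of energies. Its next rung is a 28.7 kcal/mol barrier in electronic energy with zero-point energy above the reactant at its lowest located minimum at ωB97M-V/def2-TZVP//B3LYP-D3(BJ)/def2-SVP in the gas phase. On the geometry's own level, going from electronic energy to electronic energy with zero-point energy at B3LYP-D3(BJ)/def2-SVP in the gas phase moves the barrier, counted from the reactant at its lowest located minimum, by 0.5 kcal/mol, which counts as about the same.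

The enthalpy of activation is the heat content of the saddle point minus that of the reactant, with vibrational energy counted in. Here you meet a 27.4 kcal/mol barrier in enthalpy above the reactant at its lowest located minimum at ωB97M-V/def2-TZVP//B3LYP-D3(BJ)/def2-SVP in the gas phase. And free energy? The harmonic treatment brings a 30.7 kcal/mol barrier in free energy (harmonic, 1 atm) above the reactant at its lowest located minimum at ωB97M-V/def2-TZVP//B3LYP-D3(BJ)/def2-SVP in the gas phase. Treat the low modes differently and you get a 30.3 kcal/mol barrier in free energy (low modes after Grimme, 1 atm) above the reactant at its lowest located minimum at ωB97M-V/def2-TZVP//B3LYP-D3(BJ)/def2-SVP in the gas phase. Switch the standard state and the harmonic treatment gives a 30.7 kcal/mol barrier in free energy (harmonic, 1 M) above the reactant at its lowest located minimum at ωB97M-V/def2-TZVP//B3LYP-D3(BJ)/def2-SVP in the gas phase. The low-mode treatment there gives a 30.3 kcal/mol barrier in free energy (low modes after Grimme, 1 M) above the reactant at its lowest located minimum at ωB97M-V/def2-TZVP//B3LYP-D3(BJ)/def2-SVP in the gas phase.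

Now keep the geometries and switch the method. On the geometries optimised at B3LYP-D3(BJ)/def2-SVP, the saddle point's and those of the minima on both sides, the barrier in electronic energy above the reactant at its lowest located minimum in the gas phase comes to 23.0 kcal/mol at B3LYP-D3(BJ)/def2-SVP, 25.1 kcal/mol at M06-2X/6-31G(d), 27.7 kcal/mol at M06-2X/def2-TZVP, 29.1 kcal/mol at ωB97X-D/def2-TZVP and 28.1 kcal/mol at ωB97M-V/def2-TZVP. Set each against the geometry's own level. Going from B3LYP-D3(BJ)/def2-SVP to M06-2X/6-31G(d)//B3LYP-D3(BJ)/def2-SVP, in electronic energy in the gas phase, raises the barrier, counted from the reactant at its lowest located minimum, by 2.1 kcal/mol. Going from B3LYP-D3(BJ)/def2-SVP to M06-2X/def2-TZVP//B3LYP-D3(BJ)/def2-SVP, in electronic energy in the gas phase, raises the barrier, counted from the reactant at its lowest located minimum, by 4.7 kcal/mol. Going from B3LYP-D3(BJ)/def2-SVP to ωB97X-D/def2-TZVP//B3LYP-D3(BJ)/def2-SVP, in electronic energy in the gas phase, raises the barrier, counted from the reactant at its lowest located minimum, by 6.1 kcal/mol.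

Where does the step lead? The path ends with a reaction energy in electronic energy between the minima at the two ends of the path at ωB97M-V/def2-TZVP//B3LYP-D3(BJ)/def2-SVP in the gas phase that comes to -41.1 kcal/mol. The geometry's own level shows a reaction energy in electronic energy between the minima at the two ends of the path at B3LYP-D3(BJ)/def2-SVP in the gas phase that comes to -37.1 kcal/mol. The molecules on their own have a reaction energy in electronic energy between the separate, relaxed molecules of the two sides at ωB97M-V/def2-TZVP//B3LYP-D3(BJ)/def2-SVP in the gas phase that comes to -37.6 kcal/mol. The blind forecast of -37.0 kcal/mol for the reaction energy in electronic energy between the separate, relaxed molecules of the two sides at ωB97M-V/def2-TZVP//B3LYP-D3(BJ)/def2-SVP in the gas phase was 0.6 kcal/mol too high, which counts as a hit.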